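Looking at `FC(F)[C:7]#[N+:3][S-:6].C1COC([C:1]#[N:8])O1>>FC(F)[c:7]1[n:3][s:6][c:1](C2OCCO2)[n:8]1`, can you walk me through what happens along the path, and how high the climb is?

Two bonds have to be made, C7-N8 and S6-C1, and none has to be broken outright. Let us read the two molecules one at a time, with the labels in view. In the left-hand molecule, `FC(F)[C:7]#[N+:3][S-:6]`, the atoms C7, N3 and S6 form a chain: C7 is triply bonded to N3, and N3 is singly bonded to S6. N3 carries a formal positive charge and S6 a formal negative one. C7 also holds the difluoromethyl group. The right-hand molecule, `[N:8]#[C:1]C1OCCO1`, has its own triple bond, N8-C1, and C1 holds a ring with two oxygen atoms. Now match the ends of the two molecules: C7 of the one is joined to N8 of the other, and S6 is joined to C1.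

The product, `FC(F)[c:7]1[n:3][s:6][c:1](C2OCCO2)[n:8]1`, holds a new five-membered ring. Walk round that ring and you pass C7, N3, S6, C1 and N8, and then you are back at C7. The difluoromethyl group stays on C7, and the ring with the two oxygen atoms stays on C1. C7-N3 and N8-C1 are triple bonds on the left of the arrow and ring bonds on the right.

As drawn, from left to right, this step is a 1,3-dipolar cycloaddition of a nitrile sulfide to a nitrile.

Two conventions will help us on the walk: unless something else is named, an energy here is an electronic energy at B3LYP-D3(BJ)/def2-SVP in the gas phase, and a barrier is counted from the complex of the two partners. In addition, by bond order is meant the Wiberg bond order in the IAO basis, by charge the IAO charge. Along the path the bonds change in one stage.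

Keep your eye on the distances C7-N8 and S6-C1, the two bonds that have to be made. In the calculation, at 1% of the stretch of the path in which the bonds change the electronic energy at B3LYP-D3(BJ)/def2-SVP in the gas phase is 7.6 kcal/mol above the complex of the two partners, with C7-N8 at 2.52 Å (bond order 0.05), S6-C1 at 2.90 Å (0.08).

Where does the transition state lie? The transition state lies at 29% of the stretch of the path in which the bonds change.

How high is it? The computed climb comes to an 11.6 kcal/mol barrier in electronic energy above the complex of the two partners at B3LYP-D3(BJ)/def2-SVP in the gas phase. Right beside it stands a 13.0 kcal/mol barrier in electronic energy above the complex of the two partners at ωB97M-V/def2-TZVP//B3LYP-D3(BJ)/def2-SVP in the gas phase.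

How far have the bond changes come at that point? Judged by how far the bond changes have come at the transition state, 19% on average (under 40% early, over 60% late), the transition state is early; the per cent of the stretch says where it lies on the way, which is another measure.

Now go on past the top, and look once more at the same two pairs of atoms. For C7 with N8 and S6 with C1, at 48% of the stretch of the path in which the bonds change the electronic energy at B3LYP-D3(BJ)/def2-SVP in the gas phase is 6.4 kcal/mol above the complex of the two partners, with C7-N8 at 1.87 Å (bond order 0.55), S6-C1 at 2.44 Å (0.46). At 48% of that stretch the path is not yet at its end: the energy there lies 54.9 kcal/mol above the minimum at the product end of the path. The calculation gives a reaction energy of -48.5 kcal/mol in electronic energy between the minima at the two ends of the path at B3LYP-D3(BJ)/def2-SVP in the gas phase.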